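The bonds to be made and broken are read from the labelled reaction `COc1ccc([C:3]#[N+:5][CH2-:9])cc1.NC(=O)[CH:4]=[CH2:7]>>COc1ccc([C:3]2=[N:5][CH2:9][C@H:4](C(N)=O)[CH2:7]2)cc1`. As drawn, from left to right, this step is a 1,3-dipolar cycloaddition of a nitrile ylide to an alkene. The left side holds two molecules. The nitrile ylide `[CH2-:9][N+:5]#[C:3]c1ccc(OC)cc1` has a chain of three heavy atoms, C3, N5 and C9: C3 carries a para-methoxyphenyl group and is triply bonded to N5, N5 bears a formal positive charge, and C9 is a methylene carbon with a formal negative charge. The alkene `[CH2:7]=[CH:4]C(N)=O`, acrylamide, has its double bond between C4 and C7: C4 carries one hydrogen and the carboxamide group, and C7 is a terminal methylene carbon. The right side holds one molecule, `COc1ccc([C:3]2=[N:5][CH2:9][C@H:4](C(N)=O)[CH2:7]2)cc1`, with a five-membered ring of four carbon atoms and one nitrogen atom. Two bonds are new in it. C3-C7 forms between the aryl-bearing carbon of the ylide and the methylene carbon of the alkene. C9-C4 forms between the methylene end of the ylide and the amide-bearing carbon of the alkene. C7-C4 drops to a single bond. The triple bond between C3 and N5 on the left is a double bond on the right, and N5 and C9 carry no formal charge there. C4 bears four different substituents on the product side, namely hydrogen, the carboxamide group, C7 and C9, and it is drawn as a stereocentre with a defined configuration. The aryl group and the carboxamide group stand on the ring carbons C3 and C4, with C7 between them. Both levels are run on one set of geometries, from B3LYP-D3(BJ)/def2-SVP; each reaction energy is taken between the separate, relaxed molecules of the two sides; electronic energies in the gas phase are used throughout. At B3LYP-D3(BJ)/def2-SVP this step's reaction energy is -71.8 kcal/mol; at ωB97M-V/def2-TZVP it is -77.9 kcal/mol; the shift is -6.1 kcal/mol. Over 262 counted steps of this class, the shift has a median of -6.6 kcal/mol, eight of ten from -7.9 kcal/mol to -5.8 kcal/mol; this step, one of those counted, lies inside that span. For a further step of this class, take 6.6 kcal/mol off the value at B3LYP-D3(BJ)/def2-SVP, and the result estimates its reaction energy at ωB97M-V/def2-TZVP, with a margin of 1.3 kcal/mol (how far the span above reaches from its median); that margin is on the change of level alone. On this step: -71.8 kcal/mol less 6.6 kcal/mol gives -78.4 kcal/mol; the value computed at ωB97M-V/def2-TZVP is -77.9 kcal/mol, 0.5 kcal/mol away, inside the margin.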